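Reactant end of the path, every bond still as drawn in `C[C:8]1=[C:6](c2ccc(Cl)cc2)[CH2:3]N(C)[CH2:9]1`. The ring has five members, one of them a nitrogen that carries a methyl group. C3 and C9 are the two ring methylene carbons, each bonded to that nitrogen. C6 and C8 share the drawn double bond; C6 carries the para-chlorophenyl group and C8 a methyl group. H3 is bonded to C3 and H9 to C9, so the two hydrogens start on separate carbons, with C6 and C8 between them on one side of the ring and the nitrogen on the other.

The whole step as drawn: `CN1[CH2:3][C:6](c2ccc(Cl)cc2)=[C:8](C)[CH2:9]1>>Cn1[cH:3][c:6](-c2ccc(Cl)cc2)[c:8](C)[cH:9]1.[H][H]`. The step drawn here, read from left to right, is a loss of dihydrogen from a five-membered ring (a 1,4-elimination across the ring). From the drawing, H3-C3 breaks, C9-H9 breaks and H3-H9 forms, which leaves `[H][H]` as a separate molecule. With the ring of `C[c:8]1[cH:9]n(C)[cH:3][c:6]1-c1ccc(Cl)cc1` written in alternating bonds, C3-C6 rises to a double bond, C8-C9 rises to a double bond and C6-C8 drops to a single bond.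

Conventions for everything below: barriers are counted from the minimum at the reactant end of the path; unless something else is named they are given in electronic energy, in the gas phase, at B3LYP-D3(BJ)/def2-SVP. For the bonds, the charges are IAO charges and the bond orders are of Wiberg's kind, in the IAO basis.

Somewhere between the two ends lies a saddle point. Where does the transition state lie? The transition state lies at 36% of the stretch of the path in which the bonds change. Judged by how far the bond changes have come, the transition state is central. The climb to it comes out as a barrier in electronic energy above the minimum at the reactant end of the path at B3LYP-D3(BJ)/def2-SVP in the gas phase that comes to 45.7 kcal/mol. Beside that stands a barrier in electronic energy above the minimum at the reactant end of the path at ωB97M-V/def2-TZVP//B3LYP-D3(BJ)/def2-SVP in the gas phase that comes to 48.1 kcal/mol.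

Now the atoms H3, H9, C3 and C9. At 36% of the stretch of the path in which the bonds change the electronic energy at B3LYP-D3(BJ)/def2-SVP in the gas phase is 45.7 kcal/mol above the minimum at the reactant end of the path, with H3-H9 at 1.11 Å (bond order 0.40), H3-C3 at 1.50 Å (0.48), C9-H9 at 1.52 Å (0.47).

And do C9-H9 and H3-C3 change together or one after the other? Along the path C9-H9 and H3-C3 change together. At the transition state, C9-H9 and H3-C3 are about equally far along. And C9-H9 against H3-H9? Along the path C9-H9 and H3-H9 change together. At what point on the path is each of the three bonds half changed? C9-H9 is half changed at 36% of the stretch of the path in which the bonds change, H3-C3 is half changed at 37% of that stretch, and H3-H9 is half changed at 41% of that stretch. Along the path the bonds change in one stage.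

Next, H3, H9 and their two carbons again. At 98% of the stretch of the path in which the bonds change the electronic energy at B3LYP-D3(BJ)/def2-SVP in the gas phase is 15.6 kcal/mol above the minimum at the reactant end of the path, with H3-H9 at 0.77 Å (bond order 0.93), H3-C3 at 2.14 Å (0.05), C9-H9 at 2.15 Å (0.04). The point at 98% of that stretch is not the path's end: its energy stands 11.1 kcal/mol above the minimum at the product end of the path. The calculation gives a reaction energy in electronic energy between the minima at the two ends of the path at B3LYP-D3(BJ)/def2-SVP in the gas phase that comes to 4.5 kcal/mol.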